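What does this six-membered ring give when it comes apart, and how do I read the numbers on that step?

Start with the groups: on the left of `C[C@H:3]1[CH:2]=[C:6](C2CCCC2)[CH2:7][C:9](=O)[O:1]1>>C/[CH:3]=[CH:2]/[C:6](C1CCCC1)=[CH2:7].O=[C:9]=[O:1]`, a methyl group sits on C3, a cyclopentyl group sits on C6, and C9 carries a carbonyl oxygen. The step drawn here, read from left to right, is a retro-hetero-Diels-Alder loss of carbon dioxide from a 3,6-dihydro-2-pyranone to a diene.

The reactant `C[C@H:3]1[CH:2]=[C:6](C2CCCC2)[CH2:7][C:9](=O)[O:1]1` is one molecule with one ring of six atoms, made up of O1, the carbonyl carbon C9, the methylene carbon C7, the two carbons C6 and C2 of the ring double bond, and C3, the stereocentre. The right side holds two molecules, the diene `[CH2:7]=[C:6](/[CH:2]=[CH:3]/C)C1CCCC1` and carbon dioxide `O=[C:9]=[O:1]`. Two bonds break, C7-C9 and C3-O1, and the ring is gone with them. No pair of atoms that is unbonded on the left is joined on the right; what is new on the right are double bonds between atoms that were already neighbours. C7-C6 rises to a double bond, which makes C7 the methylene end of the diene. C2-C3 rises to a double bond as well, drawn trans, and C3 is a stereocentre no longer. Between these two, C6-C2 drops to a single bond. O1-C9 rises to a double bond, and C9 stands in carbon dioxide between its two oxygens.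

Both reaction energies are differences between the separate, relaxed molecules of the two sides, product side less reactant side; in this class one molecule becomes two; everything here is at B3LYP-D3(BJ)/def2-SVP in the gas phase, the geometries and harmonic frequencies too; 298.15 K, every species an ideal gas at 1 atm. This step's reaction energy: 4.7 kcal/mol in electronic energy, -9.9 kcal/mol in free energy; the correction is -14.6 kcal/mol. By itself the entropy term is -12.2 kcal/mol: each of the two products has translation and rotation of its own, where the one reactant had a single share; the rest of the correction, -2.4 kcal/mol, is zero-point energy and thermal enthalpy. Taking every class together, over 8,144 computed steps in which one molecule becomes two, none larger than 24 non-hydrogen atoms, the median of the corrections is -15.1 kcal/mol and four in five fall between -17.1 kcal/mol and -13.3 kcal/mol; where no class is known, take 15.1 kcal/mol off the electronic reaction energy and keep a margin of 2.0 kcal/mol. That margin comes from the steps counted, most of which lose a small molecule, and does not hold for every class: many steps that split a molecule take off about 18 kcal/mol. In this class by itself 492 steps are counted: a median correction of -14.5 kcal/mol, with four in five from -15.2 kcal/mol to -13.7 kcal/mol; this step's own correction lies inside that range. Knowing the class sharpens the estimate: take 14.5 kcal/mol off the electronic reaction energy of a further step to reach the one in free energy, margin 0.8 kcal/mol (how far that range reaches from its median); the two margins come from how far the corrections scatter; the error of the level itself is in neither. Here the rule by the count of molecules yields -10.4 kcal/mol and the calculation -9.9 kcal/mol: a gap of 0.5 kcal/mol, inside that rule's margin of 2.0 kcal/mol. Worked with the class's median, 4.7 kcal/mol less 14.5 kcal/mol comes to -9.8 kcal/mol, 0.1 kcal/mol from the computed -9.9 kcal/mol, inside the class's margin of 0.8 kcal/mol; the nearer estimate is the class's.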